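`CC(=O)c1cccc(-[n:1]2[n:6][c:7](C)[o:2][c:3]2=O)c1`

Notes to self, structures to start with. N1 carries the aryl ring, and that ring has an acetyl group meta to N1. C7 carries a methyl group and is double-bonded to N6. C3 is bonded to N1 and O2 and carries the exocyclic carbonyl oxygen. O2 links C3 to C7, and N6 links C7 to N1. The central heterocycle is a five-membered ring.

The reaction as drawn: `CC(=O)c1cccc(-[n:1]2[n:6][c:7](C)[o:2][c:3]2=O)c1>>CC(=O)c1cccc([N-:1][N+:6]#[C:7]C)c1.O=[C:3]=[O:2]`.

As drawn, from left to right, this step is a loss of carbon dioxide from a 1,3,4-oxadiazol-2(3H)-one to a nitrile imine.

Two bonds break, C7-O2 and N1-C3. On the right-hand side N1 has the formal negative charge and N6 the formal positive charge, with a triple bond between N6 and C7. C3 leaves with O2 and the carbonyl oxygen as carbon dioxide.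

The forecaster reasoned that the barrier would be set by the cost of breaking the two ring sigma bonds during the reorganisation of the pi system. It judged the ring stabilised and the dipole high in energy, so it expected a transition state resembling the products and lying late on the path. The forecaster thought N1-C3 would be robust, with the nitrogen lone pair delocalised onto the carbonyl and into the aryl ring. It argued that C7-O2 would be a plain carbon-oxygen single bond at a carbon already doubly bound to N6. It reasoned that stretching C7-O2 would build the triple bond to N6 and let O2 start its second bond to C3. So C7-O2 should lengthen first and N1-C3 should follow in the same motion, through a single transition state with no intermediate.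

Now the numbers. Unless something else is named, an energy here is an electronic energy at B3LYP-D3(BJ)/def2-SVP in the gas phase, and a barrier is counted from the minimum at the reactant end of the path. Bond orders are Wiberg bond orders in the IAO basis and charges are IAO charges.

C7-O2 and N1-C3 are the two to watch: at 2% of the stretch of the path in which the bonds change the electronic energy at B3LYP-D3(BJ)/def2-SVP in the gas phase is 8.5 kcal/mol above the minimum at the reactant end of the path, with C7-O2 at 1.48 Å (bond order 0.97), N1-C3 at 1.41 Å (1.07).

How high is the transition state? The calculation gives a barrier of 53.1 kcal/mol in electronic energy above the minimum at the reactant end of the path at B3LYP-D3(BJ)/def2-SVP in the gas phase. Next to it stands a barrier of 58.6 kcal/mol in electronic energy above the minimum at the reactant end of the path at ωB97M-V/def2-TZVP//B3LYP-D3(BJ)/def2-SVP in the gas phase. On the height of the climb: the blind forecast of 38.0 kcal/mol for the barrier in electronic energy above the minimum at the reactant end of the path at B3LYP-D3(BJ)/def2-SVP in the gas phase was 15.1 kcal/mol too low.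

Where on the path does the transition state lie? The transition state comes at 54% of the stretch of the path in which the bonds change. The blind forecast that the transition state would be late holds: judged by how far the bond changes have come, the transition state is late.

Do C7-O2 and N1-C3 change together or one after the other? C7-O2 is half changed at 29% of the stretch of the path in which the bonds change, and N1-C3 is half changed at 51% of that stretch. C7-O2 is further along than N1-C3 at the transition state. The blind forecast that C7-O2 would change before N1-C3 along the path has the numbers leaning in its favour: they put C7-O2 ahead, though not by enough on every measure for a firm call. For the shape of the path, the forecast that the path would run in one stage holds: along the path the bonds change in one stage.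

The same two bonds, C7-O2 and N1-C3, once more: at 74% of the stretch of the path in which the bonds change the electronic energy at B3LYP-D3(BJ)/def2-SVP in the gas phase is 50.0 kcal/mol above the minimum at the reactant end of the path, with C7-O2 at 2.54 Å (bond order 0.04), N1-C3 at 1.97 Å (0.31).

The point at 74% of that stretch is not the path's end: its energy stands 13.0 kcal/mol above the minimum at the product end of the path. The step as drawn has a 37.0 kcal/mol reaction energy in electronic energy between the minima at the two ends of the path at B3LYP-D3(BJ)/def2-SVP in the gas phase.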